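Start with the bonds to make and break: in `C[CH:2]=[CH2:9].O=[N+]([O-])c1cccc([C:7](=[O:3])[O:10][OH:5])c1>>C[C@H:2]1[CH2:9][O:5]1.O=[N+]([O-])c1cccc([C:7]([OH:3])=[O:10])c1`, C9-O5, C2-O5 and H5-O3 form, and O5-H5 and O5-O10 break. O5 is the oxygen handed over to the alkene carbons C2 and C9, and H5 goes across to O3 of the acid. The two reactions differ in one group, the one on C2. The methyl member starts from `[CH2:9]=[CH:2]C`, the methoxy member from `[CH2:9]=[CH:2]OC`, and the peroxy acid `O=C(OO)c1cccc([N+](=O)[O-])c1` serves both. The group stands directly on an atom that gains a bond, while C9 carries only hydrogens. As a synthetic chemist I want to know three things. How high is the barrier in each case? What happens to the new bond at C2? And do C9 and the hydrogen transfer notice the swap?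

Unless something else is named, an energy here is an electronic energy at ωB97M-V/def2-TZVP on geometries from B3LYP-D3(BJ)/def2-SVP in the gas phase and a barrier is counted from the separated molecules. For the swap itself, going from the methyl member to the methoxy member lowers the barrier in electronic energy above the separated molecules at ωB97M-V/def2-TZVP//B3LYP-D3(BJ)/def2-SVP in the gas phase by 2.5 kcal/mol, from 20.8 kcal/mol to 18.3 kcal/mol.

Now the two transition states, where by bond order is meant the Wiberg bond order in the IAO basis, at B3LYP-D3(BJ)/def2-SVP. The bond to ask about is C2-O5, the one at the carbon carrying the group. C2-O5 at the transition state of the methyl member, 2.11 Å, is shorter than that bond at the transition state of the methoxy member, 2.39 Å. Next, the two new bonds to O5 side by side. C9-O5 at the transition state of the methyl member, 2.08 Å, and C2-O5, 2.11 Å, are about the same, and C9-O5 and C2-O5 are about equally far along at the transition state of the methyl member. C2-O5 at the transition state of the methoxy member, 2.39 Å, is longer than C9-O5, 2.07 Å, and C9-O5 is further along than C2-O5 at the transition state of the methoxy member. What about the other distances around O5? The two members are about the same in the C9-O5 distance, the O5-H5 distance and the O5-O10 distance, all at the transition state.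

Then H5-O3, the bond that takes up the hydrogen. H5-O3 at the transition state of the methoxy member, 1.70 Å, is longer than that bond at the transition state of the methyl member, 1.64 Å. How does it stand against C9-O5 in each member? At the transition state of the methyl member, C9-O5 is further along than H5-O3, and C9-O5 is further along than H5-O3 at the transition state of the methoxy member. And the two bonds that break at O5? At the transition state of the methyl member, O5-O10 is further along than O5-H5, and O5-O10 is further along than O5-H5 at the transition state of the methoxy member.

How evenly do the bonds change? The synchronicity at the transition state of the methoxy member, 0.58, is smaller than that at the transition state of the methyl member, 0.72. How far has the whole set come? The transition state is early in both members: the several forming and breaking bonds have made 26% of their change in bond order on average at the transition state of the methyl member, and the several forming and breaking bonds have made 21% of their change in bond order on average at the transition state of the methoxy member.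

Where does the step end? The reaction energy in electronic energy between the separate, relaxed molecules of the two sides at ωB97M-V/def2-TZVP//B3LYP-D3(BJ)/def2-SVP in the gas phase for the methyl member, -51.5 kcal/mol, and that for the methoxy member, -50.8 kcal/mol, are about the same. A second pair of barriers stands beside the first: the barrier in electronic energy above the separated molecules at B3LYP-D3(BJ)/def2-SVP in the gas phase for the methyl member, 10.6 kcal/mol, is higher than that for the methoxy member, 6.7 kcal/mol.

And the C2-O5 distance at the transition state beside the barrier?

In this pair the lower barrier in electronic energy above the separated molecules at ωB97M-V/def2-TZVP//B3LYP-D3(BJ)/def2-SVP in the gas phase goes with the longer C2-O5 distance at the transition state.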